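`C/[N+:5]([CH2-:6])=[CH:2]/C#N.COC[N:7]=[CH2:1]`

One position changes in this series: the group on C2 of the dipole. Four groups are tried there, a cyano group, a methyl group, an ethyl group and a vinyl group. The partner stays the same imine throughout, with its methoxymethyl group on N7.

What do the four reactions share? The cyano member serves as the drawing for all of them: `C/[N+:5]([CH2-:6])=[CH:2]/C#N.COC[N:7]=[CH2:1]>>COC[N:7]1[C@H:2](C#N)[N:5](C)[CH2:6][CH2:1]1`. Its dipole is `[CH2-:6]/[N+:5](C)=[CH:2]\C#N`, a chain of three atoms, C2, N5 and C6. C2 is doubly bonded to N5, N5 bears a methyl group and a formal positive charge, and C6 is a methylene end with a formal negative charge. The imine `[CH2:1]=[N:7]COC` brings a double bond between C1 and N7. Two bonds form: C2-N7, a new carbon-nitrogen bond, and C6-C1, a new carbon-carbon bond. Nothing is drawn as breaking outright, and N7-C1 drops to a single bond, as does C2-N5. The product `COC[N:7]1[CH2:1][CH2:6][N:5](C)[C@H:2]1C#N` has a ring of five atoms: N7, C1, C6, N5 and C2. In that ring C2 stands between the two nitrogen atoms, and it keeps its group and one hydrogen.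

Where does the difference sit, and how do the members group? The varied group is bonded directly to C2, one of the four carbon and nitrogen atoms that take up a new bond. From C6, the other end of the dipole, it stands three bonds away by way of N5 and C2. The methyl member `[CH2-:6]/[N+:5](C)=[CH:2]\C` and the ethyl member `[CH2-:6]/[N+:5](C)=[CH:2]\CC` go together as drawn: in each, C2 carries a carbon with single bonds alone, and the ethyl group extends that by one carbon. The vinyl member `C=C/[CH:2]=[N+:5](\[CH2-:6])C` puts a carbon-carbon double bond on C2. The cyano member puts a carbon-nitrogen triple bond there. That gives three kinds of group on a single atom, and the same ring to close in each case.

Three questions are now open. How high is the barrier in each member? Which other quantities go along with it? And how far have the two new bonds come at the transition state?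

The barriers come first. Here the level is ωB97M-V/def2-TZVP//B3LYP-D3(BJ)/def2-SVP in the gas phase, energies are told in electronic energy and a barrier is measured from the separated molecules, save where something else is named. In the calculation, across the four groups on C2, in rising order of the barrier in electronic energy above the separated molecules at ωB97M-V/def2-TZVP//B3LYP-D3(BJ)/def2-SVP in the gas phase: the ethyl member, -3.8 kcal/mol, and the methyl member, -3.8 kcal/mol, about the same; the vinyl member, -2.2 kcal/mol; the cyano member, 3.3 kcal/mol. Between them the members cover a range of 7.1 kcal/mol between the lowest and the highest value of the barrier in electronic energy above the separated molecules at ωB97M-V/def2-TZVP//B3LYP-D3(BJ)/def2-SVP in the gas phase in the series.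

The reaction energy is the next quantity to set beside these values. Each member ends in the same kind of ring, and only the group on C2 tells the products apart. As computed for the whole ring closure, in rising order of the reaction energy in electronic energy between the separate, relaxed molecules of the two sides at ωB97M-V/def2-TZVP//B3LYP-D3(BJ)/def2-SVP in the gas phase: the ethyl member, -65.6 kcal/mol; the methyl member, -64.5 kcal/mol; the vinyl member, -63.2 kcal/mol; the cyano member, -55.8 kcal/mol.

Does the reaction energy go along with the barrier here?

Among the four members, in every pair that differs in both, the lower barrier in electronic energy above the separated molecules at ωB97M-V/def2-TZVP//B3LYP-D3(BJ)/def2-SVP in the gas phase goes with the lower reaction energy between the separate, relaxed molecules of the two sides.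

Attention turns to the transition state and to the new bond at C2, the atom that carries the group. From the computed geometries, in rising order of the length of C2-N7 at the transition state: the cyano member, 2.35 Å; the ethyl member, 2.44 Å, and the methyl member, 2.44 Å, about the same; the vinyl member, 2.51 Å.

Does this distance at the transition state go along with the barrier?

Among the four members, in three of the five pairs that differ in both, the lower barrier in electronic energy above the separated molecules at ωB97M-V/def2-TZVP//B3LYP-D3(BJ)/def2-SVP in the gas phase goes with the longer C2-N7 distance at the transition state, in the other two with the shorter: the two do not go one way together.

The other new bond joins C6 to C1, at the end of the dipole that carries the methylene group. In the optimised structures, in rising order of the length of C6-C1 at the transition state: the vinyl member, 2.09 Å; the cyano member, 2.13 Å; the methyl member, 2.25 Å; the ethyl member, 2.30 Å.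

Does the C6-C1 distance at the transition state go along with the barrier?

Among the four members, in four of the five pairs that differ in both, the lower barrier in electronic energy above the separated molecules at ωB97M-V/def2-TZVP//B3LYP-D3(BJ)/def2-SVP in the gas phase goes with the longer C6-C1 distance at the transition state, in the other one with the shorter.

For the next question, the bond orders are of Wiberg's kind, in the IAO basis, at B3LYP-D3(BJ)/def2-SVP. How far has the new bond at C2 come at the transition state, as a share of its whole change in bond order? The calculation answers for all four groups: in rising order of the share of its change in bond order that C2-N7 has made at the transition state: the ethyl member, 16%, and the methyl member, 18%, and the vinyl member, 18%, about the same; the cyano member, 25%. And what of the new bond between the two methylene carbons? Here, in rising order of the share of its change in bond order that C6-C1 has made at the transition state: the ethyl member, 27%, and the methyl member, 30%, about the same; the vinyl member, 42%, and the cyano member, 43%, about the same.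

Where on the path does the transition state stand? The transition state is early in all four members.

One member remains to be looked at on its own, the vinyl member, with its two new bonds side by side. C6-C1 is further along than C2-N7 at the transition state of the vinyl member.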